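`[H]/N=C\NC[CH2:1][CH:4](O)[OH:7]`

Three bonds do the work in this step: C4-C1 breaks, C4-H4 breaks, and C1-H4 forms. The starting material is `[H]/N=C\NC[CH2:1][CH:4](O)[OH:7]`, a chain that carries a formamidine-type nitrogen end on one side and, on the other, a carbon C4 bearing two hydroxyl groups and the hydrogen H4. C4 is joined to the methylene carbon C1. The products are `[H]/[O+]=[C-:4]/[OH:7]` and `[H]/N=C\NC[CH3:1]`. Reading the two sides against each other, C4 leaves with its two oxygens and nothing else, while H4 ends up on C1, turning that methylene into the methyl end of an ethyl group. The hydrogen hops from one carbon to its direct neighbour as the link between those two carbons is given up, so C1, C4 and H4 make a three-membered ring at the transition state. O7 stands outside that ring, attached to C4.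

That leaves several things open. How far apart do C4 and C1 stand at different places along the way, and where is H4 at each of them? Where on the path does the top of the hill lie? Which of the changing bonds has come further there? Does the path run through in one go? And how high is the hill?

Two conventions before any values: the bond orders are of Wiberg's kind, in the IAO basis, and energies are given in electronic energy at B3LYP-D3(BJ)/def2-SVP in the gas phase, unless something else is named, and a barrier is counted from the minimum at the reactant end of the path.

Start on the reactant side of the hill, and look at the carbon-carbon distance and at which carbon holds H4. In the calculation, 27% into the stretch of the path in which the bonds change, the electronic energy at B3LYP-D3(BJ)/def2-SVP in the gas phase stands at 59.3 kcal/mol above the minimum at the reactant end of the path; C1-H4 is 2.12 Å long (bond order 0.01), C4-H4 is 1.09 Å long (0.91), C4-C1 is 2.25 Å long (0.69).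

Where is the top? According to the computed path, the transition state comes at 44% of the stretch of the path in which the bonds change, and judged by how far the bond changes have come, the transition state is early. Looking at the three-membered ring there, C4-C1 is further along than C1-H4 at the transition state, and likewise C4-C1 is further along than C4-H4 at the transition state. As for the overall form, the path has a single stage.

Now the height. The climb comes out as a 74.5 kcal/mol barrier in electronic energy above the minimum at the reactant end of the path at B3LYP-D3(BJ)/def2-SVP in the gas phase. A single-point energy on the same geometries yields an 82.2 kcal/mol barrier in electronic energy above the minimum at the reactant end of the path at ωB97M-V/def2-TZVP//B3LYP-D3(BJ)/def2-SVP in the gas phase.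

What remains is the product end. The things to check there are the home of H4, the gap between the dihydroxy carbon fragment and the new ethyl group, and the energy at which the two pieces sit. At that end, 98% into the stretch of the path in which the bonds change, the electronic energy at B3LYP-D3(BJ)/def2-SVP in the gas phase stands at 41.2 kcal/mol above the minimum at the reactant end of the path; C1-H4 is 1.11 Å long (bond order 0.90), C4-H4 is 1.98 Å long (0.06), C4-C1 is 2.84 Å long (0.05).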